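The forecaster could see the structures, the bonds that change, the level and the medium, and it saw none of the numbers of the calculation: energies, lengths and charges all stayed hidden. The reaction as drawn is `[CH2:2]=[N+:1]=[N-:8].CCC[C:6]1=[CH:5]CCC1>>CCC[C@:6]12CCC[C@H:5]1[CH2:2][N:1]=[N:8]2`. As drawn, from left to right, this step is a 1,3-dipolar cycloaddition of a diazo compound to an alkene. Partner A is `[CH2:2]=[N+:1]=[N-:8]`, which bears N1, C2 and N8, and partner B is `CCC[C:6]1=[CH:5]CCC1`, which bears C5 and C6.

What do the drawings show? Partner A has a methylene end at C2, a formally positive N1 in the middle and a formally negative N8 at the other end. In partner B, C5 carries one hydrogen, C6 carries the propyl chain, and both stand in a five-membered ring. Two bonds form, C2-C5 and N8-C6, so a new ring closes onto the old one. C2-N1 and C5-C6 each drop to a single bond as drawn.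

What would somebody expect from that alone? The forecaster reasoned that two pi bonds would give way to two sigma bonds and that the step should release much energy. It concluded that the transition state should be early. The forecaster expected C2-C5 to be the shorter of the two new contacts at that point. It reasoned that N8-C6 should stay considerably longer because of the two alkyl groups on C6. The forecaster reasoned that a plain alkyl-substituted alkene should be a slow partner, and it expected the propyl group and the ring to add to the cost.

The first thing to settle is the saddle point itself. The calculation locates one with a single imaginary frequency of 468i cm-1. How far apart do the reacting atoms stand there? The optimised structure has a C2-C5 distance of 2.26 Å at the transition state. The forecast of 2.15 Å for C2-C5 turned out 0.11 Å too short, which counts as a hit. The other new bond stands at an N8-C6 distance of 2.32 Å. On the nitrogen end, the forecast of 2.42 Å for N8-C6 turned out 0.10 Å too long, which counts as a hit. How does the motion across the saddle point divide between the two? C2-C5 makes up 66% of the stretching of the two forming bonds in the imaginary mode, and N8-C6 makes up 34% of the stretching of the two forming bonds in the imaginary mode. The two new bonds settle at a C2-C5 distance of 1.54 Å at the product end of the path and an N8-C6 distance of 1.50 Å.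

The next question concerns the bonding at the saddle point. To follow it, note that the bond orders are of Wiberg's kind, in the IAO basis and the charges are IAO charges, at B3LYP-D3(BJ)/def2-SVP. The two new bonds stand at a C2-C5 bond order of 0.34 at the transition state and an N8-C6 bond order of 0.26. Among the bonds already present, the same structure has a C2-N1 bond order of 1.31, a C5-C6 bond order of 1.54 and an N1-N8 bond order of 2.27. Measured against the whole path, C2-C5 stands at 34% of its change in bond order, and N8-C6 stands at 28% of its change in bond order. The two forming bonds have made 31% of their change in bond order on average. The blind forecast that the transition state would be early holds: this is an early transition state. Along the path the bonds change in one stage.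

Which pair of frontier orbitals lies closer? The gap from the HOMO of partner A to the LUMO of partner B at B3LYP-D3(BJ)/def2-SVP, 6.8 eV, is larger than the gap from the HOMO of partner B to the LUMO of partner A at B3LYP-D3(BJ)/def2-SVP, 4.9 eV.

What does it cost to reach the saddle-point geometry, and what comes back? Energies are given in electronic energy at ωB97M-V/def2-TZVP//B3LYP-D3(BJ)/def2-SVP in the gas phase and a barrier is counted from the complex of the two partners, unless something else is named. The electronic distortion energy of partner B at B3LYP-D3(BJ)/def2-SVP in the gas phase, 7.7 kcal/mol, is smaller than that of partner A, 19.1 kcal/mol. Between the two partners in those shapes stands an electronic interaction energy of -13.1 kcal/mol between the two distorted partners at the transition state at B3LYP-D3(BJ)/def2-SVP in the gas phase.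

The step as a whole has a reaction energy that comes to -37.0 kcal/mol between the minima at the two ends of the path, in electronic energy at ωB97M-V/def2-TZVP//B3LYP-D3(BJ)/def2-SVP in the gas phase. How high is the climb to the saddle point? The barrier in electronic energy above the complex of the two partners in the gas phase, always with the saddle point and the minima on both sides as optimised at B3LYP-D3(BJ)/def2-SVP, comes to 18.7 kcal/mol at B3LYP-D3(BJ)/def2-SVP, 20.9 kcal/mol at M06-2X/6-311+G(d,p), 19.9 kcal/mol at M06-2X/6-31G(d), 21.6 kcal/mol at ωB97X-D/def2-SVP and 21.4 kcal/mol at ωB97M-V/def2-TZVP. The blind forecast of 24.0 kcal/mol for the barrier in electronic energy above the complex of the two partners at ωB97M-V/def2-TZVP//B3LYP-D3(BJ)/def2-SVP in the gas phase turned out 2.6 kcal/mol too high.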